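`[CoH:3]<-1(<-[C-]#[O+])(<-[C-:4]#[O+])(<-[C-]#[O+])<-[CH2:2]=[CH:1]1CN1c2c(SC(C1=O)(C)C)ccc(C(F)(F)F)c2`

The benzothiazinone ring system, with its trifluoromethyl group on the benzene ring and its pair of methyl groups beside the sulfur, stays the same on both sides of the step, as does the methylene that joins the ring nitrogen to C1: `[CoH:3]<-1(<-[C-]#[O+])(<-[C-:4]#[O+])(<-[C-]#[O+])<-[CH2:2]=[CH:1]1CN1c2c(SC(C1=O)(C)C)ccc(C(F)(F)F)c2>>[Co:3](<-[C-]#[O+])([CH2:2][CH2:1]CN1C(C(C)(Sc2c1cc(C(F)(F)F)cc2)C)=O)(<-[C-]#[O+])<-[C-:4]#[O+]`. The step is a hydride shift from cobalt to the inner carbon of a bound alkene. In the starting complex Co3 holds three carbon monoxide ligands. Beside these ligands the metal holds H3 and the terminal alkene C1-C2, which is bound side-on. At the start the alkene is already lined up with the bond from Co3 to H3. At the start C4 stands opposite H3 on Co3, and at the end it stands beside H3. In the drawn end form, Co3 keeps C2 as an alkyl carbon, and C1 has become a methylene that carries the former H3 and the side chain. Behind both geometries and energies stands the neural network potential OrbMol v2; OrbMol v2 was fitted to ωB97M-V/def2-TZVPD, and a small network taught at that level on like steps corrected energies and geometries alike. All three points were computed as singlets.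

The forecaster had the structures, the type of step, the method and a remark on the start, and no number. The forecaster read the metal as electron-rich enough to back-donate, yet crowded and formally saturated. It reasoned that moving H3 onto C1 left an unsaturated alkyl, and it expected a carbon-hydrogen contact beside C2, or weak help from the side chain, to repay that loss in part. It judged that little reorganisation was needed, and that a weak cobalt-hydrogen bond, further weakened by C4, gave an easy migration over a small barrier. It also reasoned that delivering hydrogen to the substituted carbon cost somewhat more than in ethylene, although the metal ended on the unhindered C2. The forecaster then weighed a metal-hydride bond and an alkene pi bond against a carbon-hydrogen bond and a metal-alkyl bond, and it expected a downhill step, offset by the unsaturated product. For such a step it expected an early saddle, with Co3-H3 stretched only modestly and C1-H3 still long.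

The calculation follows the hydrogen from cobalt to carbon. C1-H3 forms, and Co3-H3 and Co3-C1 pass into an agostic contact. At the saddle point C1-H3 is 1.64 Å, in the second minimum 1.17 Å; on C1-H3 at the saddle point the forecaster said 1.72 Å, which is 0.08 Å too long. Co3-H3 goes from 1.48 Å through 1.49 Å in the transition structure to 1.75 Å; for Co3-H3 in the transition structure the guess stood at 1.52 Å, 0.03 Å too long. At the transition state Co3-C1 reads 2.14 Å; it is 2.22 Å in the first minimum and 2.23 Å in the second minimum. At the saddle point Co3-C2 is 2.09 Å, in the second minimum 1.97 Å, and C1-C2 is 1.36 Å in the first minimum, 1.40 Å at the saddle and 1.50 Å in the second minimum. The angle C2-Co3-H3 is 88° at the transition state, and the angle Co3-H3-C1 is 86° at the saddle. At the end H3 and C1 are held by Co3 in an agostic contact that is not drawn.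

The energies complete the account. Counting starts at the starting form, with gas-phase electronic energy. The step passes over an activation barrier of 2.4 kcal/mol. One initial conformer stands behind the barrier. For the barrier the guess was 4.0 kcal/mol, 1.6 kcal/mol too high. One arrangement of the ligands was computed, and no other reactive group of the molecule was examined. The second minimum sits 4.7 kcal/mol below the first; the guess for end minus start, -10.0 kcal/mol, ended up 5.3 kcal/mol too low. One barrier of the step, forward or back, is near the method's error, and zero-point energy is left out of the electronic energies, and a hydrogen moves in this step. The drawing fixed which carbon ends on cobalt, and the calculation did not choose it.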